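How high is the barrier for the isopropyl radical to bond to the methylene carbon of this substrate? The step as drawn is `O1C([C:3]([C@@H]([C@@H](O)CC(C)=O)[C@H]1C1C(C[C@@H](C=1C)OC)=O)=[CH2:9])=O.C[CH:5]C>>O=C(C[C@@H]([C@@H]1[C:3]([CH2:9][CH:5](C)C)C(=O)O[C@@H]1C1C(C[C@H](OC)C=1C)=O)O)C`. What happens here is an addition of a carbon radical at the methylene end of an alkene that bears a carbonyl group.

What has to change? One bond forms, C9-C5, between the methylene carbon C9 and the radical carbon C5, and nothing breaks. C9-C3 falls to a single bond, and in the product C3 carries the radical. What sits on these atoms? C5 bears two methyl groups and one hydrogen, while C9 bears two hydrogens. C3 bears the carbonyl carbon of the ester group. That ester group lies in a five-membered ring of the substrate.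

The geometry needs asking about: how far apart are C9 and C5 at the saddle? The saddle point has C9-C5 at 2.40 Å at the saddle point, against C9-C5 at 1.55 Å at the end of the path. And has the double bond changed there? The answer needs the reactant and the product beside the saddle point. The calculation returns C9-C3 at 1.32 Å in the path's first minimum, C9-C3 at 1.34 Å in the transition state and C9-C3 at 1.48 Å at the product end of the path.

Only now can the energy be asked about. Energies and structures rest on a neural network potential named OrbMol v2. For the energies, barriers start from the complex of the two partners, as gas-phase electronic energy. How high, then, is the climb to that transition state? The substrate and the isopropyl radical face a barrier of 1.5 kcal/mol. And where does the step finish? The product comes with a -30.6 kcal/mol reaction energy from one end of the path to the other. The start is one located arrangement of the partners, in one conformer, which need not be the lowest. The potential was trained to match ωB97M-V in def2-TZVPD.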